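What separates the barrier of the step `O=[CH:1][CH:2]=[C:5](O)O>>O=[C:1]=[CH:2][CH:5](O)O` between two kinds of calculation, where does the step stand among its class, and what allowance does a next step of the class need? In the reactant, C1 is an aldehyde carbon bearing its oxygen and H1, C2 next to it bears one hydrogen, and C5 bears two hydroxyl groups. The bonds that change in this step: a carbon-hydrogen bond forms, a carbon-hydrogen bond breaks, a carbon-carbon single bond becomes a double bond and a carbon-carbon double bond becomes a single bond; the members of its class, steps that start from one molecule, drawn from a public data set and recomputed here, share this pattern. The sorting looks at the changing bonds and at which of them share an atom, at nothing beyond in the molecule; the members hold up to 8 non-hydrogen atoms. The reactant is an open chain of three carbons, C1, C2 and C5, in which C2 stands between the other two, singly bonded to C1 and doubly bonded to C5. The hydrogen H1 changes carbon within this one molecule, passing from C1 to C5. The C1-H1 bond breaks and the C5-H1 bond forms. C1-C2 rises to a double bond, and C5-C2 drops to a single bond. At the saddle point the reacting atoms C1, C2, C5 and H1 form a ring of four atoms. The product is a ketene, `O=[C:1]=[CH:2][CH:5](O)O`: C1 now has a double bond to C2 beside the one to its oxygen, and C5, a saturated carbon, bears the former H1 next to its two hydroxyl groups. The geometries come from B3LYP-D3(BJ)/def2-SVP; the barriers, electronic energies in the gas phase, count from the minimum at the reactant end of the path. 61.2 kcal/mol at M06-2X/def2-TZVP, 59.2 kcal/mol at ωB97M-V/def2-TZVP: this step's barrier moves by -2.0 kcal/mol between the two. The 194 steps of its class computed alike show -1.3 kcal/mol in the median for that change, eight of ten between -1.9 kcal/mol and -0.7 kcal/mol: this step lies under the lower end of that span. The barrier at ωB97M-V/def2-TZVP of a next step computed alike is estimated by its barrier at M06-2X/def2-TZVP with the class's median added, give or take 0.6 kcal/mol: of the steps counted, eight of ten or more bear that out. 2.0 kcal/mol is this step's miss with nothing added, 0.7 kcal/mol its miss with the median added (61.2 kcal/mol gives 59.9 kcal/mol, against 59.2 kcal/mol at ωB97M-V/def2-TZVP); the second is outside the allowance. The 194 steps counted include this step.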